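This case can be opened with the substitution of the reacting atoms as drawn. One reactant is `C/[N+:9]([CH2-:5])=[CH:4]/C`. Its nitrogen, N9, bears a methyl group and a formal positive charge. N9 is joined by a single bond to C5, a methylene end with a formal negative charge, and by a double bond to C4, which carries a methyl group and one hydrogen. The other reactant is `C/[CH:2]=[CH:3]\OC(F)(F)F`. Its double bond joins C2, which carries a methyl group, to C3, which carries an oxygen; that oxygen in turn bears a trifluoromethyl group. Each of these two alkene carbons also holds one hydrogen. The product is drawn as `C[N:9]1[CH2:5][C@@H:2](C)[C@@H:3](OC(F)(F)F)[C@@H:4]1C`. The step drawn here, read from left to right, is a 1,3-dipolar cycloaddition of an azomethine ylide to an alkene.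

Two bonds form, C4-C3 and C5-C2, and the drawing shows that they close a ring of five atoms: N9, C5, C2, C3 and C4. C4-N9 drops to a single bond, and C3-C2 drops to a single bond. In the ring, methyl groups stand on N9, C4 and C2, and the oxygen with its trifluoromethyl group stands on C3. Thus the methyl-bearing C4 is bonded to the oxygen-bearing C3, and C5, with hydrogens alone, is bonded to the methyl-bearing C2. The transition state discussed here is the endo one, the reference group being the methyl group on C2.

The drawing leaves open where the transition state stands on the path, how high it lies, and how the two new bonds divide their change between them. Those matters belong to the calculation. The setting, unless another is named: electronic energy, B3LYP-D3(BJ)/def2-SVP, the gas phase, with a barrier measured from the complex of the two partners. Bond orders are Wiberg bond orders in the IAO basis and charges are IAO charges.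

The pairs of atoms to watch are C4 with C3 and C5 with C2. In the calculation, once 25% of the stretch of the path in which the bonds change lies behind, the electronic energy at B3LYP-D3(BJ)/def2-SVP in the gas phase has come to 5.9 kcal/mol above the complex of the two partners; C4-C3 measures 2.54 Å (bond order 0.16), C5-C2 measures 2.61 Å (0.16). Where on the stretch does the transition state stand? The transition state comes at 37% of the stretch of the path in which the bonds change. How high does it lie? The computed path has a 6.8 kcal/mol barrier at B3LYP-D3(BJ)/def2-SVP in the gas phase, in electronic energy, above the complex of the two partners. Beside this value stands an 8.3 kcal/mol barrier at ωB97M-V/def2-TZVP//B3LYP-D3(BJ)/def2-SVP in the gas phase, in electronic energy, above the complex of the two partners.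

How far have the two forming bonds come at that point? Early or late is judged here by the bond orders: on average the two forming bonds have come 25% of their way at the transition state (early under 40%, late over 60%), which makes it early; the place on the way, in per cent of the stretch, is a second measure. Which of C5-C2 and C4-C3 has come further there? At the transition state, C5-C2 and C4-C3 are about equally far along. Where does each of them reach the midpoint of its change? C4-C3 has made half of its change by 54% of the stretch of the path in which the bonds change, and C5-C2 has made half of its change by 53% of that stretch. Along the path as a whole, do the two bonds change one after the other or in the same stretch? Along the path C5-C2 and C4-C3 change together. The path has a single stage.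

Turning again to C4-C3 and C5-C2, once 99% of the stretch of the path in which the bonds change lies behind, the electronic energy at B3LYP-D3(BJ)/def2-SVP in the gas phase has come to 45.1 kcal/mol below the complex of the two partners; C4-C3 measures 1.67 Å (bond order 0.92), C5-C2 measures 1.66 Å (0.94). At 99% of that stretch the path is not yet at its end: the energy there lies 15.1 kcal/mol above the minimum at the product end of the path. The calculation gives a reaction energy of -60.2 kcal/mol at B3LYP-D3(BJ)/def2-SVP in the gas phase, in electronic energy, between the minima at the two ends of the path.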